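Bonds first. On the board we have `O=[N+]([O-])c1ccc([N:3]=[N+:6]=[N-:2])cc1.FC(F)C[C:1]#[CH:5]>>O=[N+]([O-])c1ccc(-[n:3]2[n:6][n:2][c:1](CC(F)F)[cH:5]2)cc1`, and the two bonds that form are N3-C5 and N2-C1. No bond is drawn as breaking. N3 is the azide nitrogen bonded to the benzene ring, with the nitro group across the ring from it; N2 is the terminal nitrogen of the azide, and N6 stands between them. On the other partner, C5 is the terminal carbon with its hydrogen, and C1 carries the methylene that leads on to the difluoromethyl end. C5-C1 is drawn as a triple bond on the left and as a ring bond on the right. The product is drawn with a five-membered ring of three nitrogens and two carbons.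

As drawn, from left to right, this step is a 1,3-dipolar cycloaddition of an azide to an alkyne.

The saddle point and the minima on both sides are optimised at B3LYP-D3(BJ)/def2-SVP, and every other level we look at is a single point on those geometries. We put the same plain questions to each level. How high is the barrier? What is the energy of the step from one side to the other? And how far does each barrier stand from the one at the geometry's own level?

Energies are given in electronic energy at B3LYP-D3(BJ)/def2-SVP in the gas phase and a barrier is counted from the separated molecules, unless something else is named.

We begin where the geometries were found. The calculation gives a barrier that comes to 13.5 kcal/mol in electronic energy above the separated molecules at B3LYP-D3(BJ)/def2-SVP in the gas phase. For the full step we write down a reaction energy of -72.2 kcal/mol in electronic energy between the separate, relaxed molecules of the two sides at B3LYP-D3(BJ)/def2-SVP in the gas phase.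

Now we turn to M06-2X/6-311+G(d,p), with the geometries held in place. On those geometries we find a barrier that comes to 20.0 kcal/mol in electronic energy above the separated molecules at M06-2X/6-311+G(d,p)//B3LYP-D3(BJ)/def2-SVP in the gas phase. Set against B3LYP-D3(BJ)/def2-SVP, M06-2X/6-311+G(d,p)//B3LYP-D3(BJ)/def2-SVP raises the barrier, counted from the separated molecules, by 6.5 kcal/mol; both barriers are in electronic energy in the gas phase. For the two sides of the step, we note a reaction energy of -71.1 kcal/mol in electronic energy between the separate, relaxed molecules of the two sides at M06-2X/6-311+G(d,p)//B3LYP-D3(BJ)/def2-SVP in the gas phase.

Next on the board is M06-2X/def2-TZVP, the same functional with another basis set, on those geometries again. Here we write down a barrier that comes to 22.6 kcal/mol in electronic energy above the separated molecules at M06-2X/def2-TZVP//B3LYP-D3(BJ)/def2-SVP in the gas phase. The two sides of the step stand at a reaction energy of -68.3 kcal/mol in electronic energy between the separate, relaxed molecules of the two sides at M06-2X/def2-TZVP//B3LYP-D3(BJ)/def2-SVP in the gas phase. Set against B3LYP-D3(BJ)/def2-SVP, M06-2X/def2-TZVP//B3LYP-D3(BJ)/def2-SVP raises the barrier, counted from the separated molecules, by 9.1 kcal/mol; both barriers are in electronic energy in the gas phase.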